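As drawn, the step is `Fc1c(F)c(F)[c:4]([CH-:7][O:3][CH2:9][CH:2]=[CH2:1])c(F)c1F>>Fc1c(F)c(F)[c:4]([C@@H:7]([CH2:1][CH:2]=[CH2:9])[O-:3])c(F)c1F`. On the left, C7 bears the formal negative charge and one hydrogen, and it has two further neighbours: C4, the ring carbon of the pentafluorophenyl group, and O3, the ether oxygen. O3 links on to the allyl group, whose methylene carbon C9 stands next to the oxygen, with C2 in the middle and the terminal methylene carbon C1 at the far end of the double bond to C2. On the right, C7 still holds its hydrogen, C4 and O3, and it is drawn with a defined configuration. O3 now bears the formal negative charge, and the allyl group is attached to C7 through its other end. C1-C7 forms and C9-O3 breaks in the same step, while C2-C9 rises to a double bond and C1-C2 drops to a single bond.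

As drawn, from left to right, this step is a [2,3]-Wittig rearrangement.

The saddle point and the minima on both sides were optimised at B3LYP-D3(BJ)/def2-SVP, in the gas phase, and every other level here is a single point on those geometries. The structures leave open how high the saddle point stands above the reactant, and how far that figure differs from one level to another. How far does it differ at B3LYP/6-31G(d), at M06-2X/6-311+G(d,p) and M06-2X/def2-TZVP, at PBE0-D3(BJ)/def2-SVP, and at ωB97X-D/6-311+G(d,p)? And what energy separates the two sides of the step at each of them?

What follows is electronic energy at B3LYP-D3(BJ)/def2-SVP in the gas phase wherever nothing else is named, with each barrier counted from the reactant at its lowest located minimum.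

The shifts come first, in the order of the names. At the head of the series, set against B3LYP-D3(BJ)/def2-SVP, B3LYP/6-31G(d)//B3LYP-D3(BJ)/def2-SVP moves the barrier, counted from the reactant at its lowest located minimum, by 0.6 kcal/mol, which counts as about the same, both in electronic energy in the gas phase. Next in the series, set against B3LYP-D3(BJ)/def2-SVP, M06-2X/6-311+G(d,p)//B3LYP-D3(BJ)/def2-SVP raises the barrier, counted from the reactant at its lowest located minimum, by 5.5 kcal/mol, both in electronic energy in the gas phase. The level beside it pairs the same method with another basis set, and there set against B3LYP-D3(BJ)/def2-SVP, M06-2X/def2-TZVP//B3LYP-D3(BJ)/def2-SVP raises the barrier, counted from the reactant at its lowest located minimum, by 6.0 kcal/mol, both in electronic energy in the gas phase. Then, set against B3LYP-D3(BJ)/def2-SVP, PBE0-D3(BJ)/def2-SVP//B3LYP-D3(BJ)/def2-SVP raises the barrier, counted from the reactant at its lowest located minimum, by 2.3 kcal/mol, both in electronic energy in the gas phase. Finally, set against B3LYP-D3(BJ)/def2-SVP, ωB97X-D/6-311+G(d,p)//B3LYP-D3(BJ)/def2-SVP raises the barrier, counted from the reactant at its lowest located minimum, by 5.1 kcal/mol, both in electronic energy in the gas phase.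

With the shifts stated, the height of the saddle point can be given level by level, beginning from the level of the geometry. On the geometries optimised at B3LYP-D3(BJ)/def2-SVP, the saddle point's and those of the minima on both sides, the barrier in electronic energy above the reactant at its lowest located minimum in the gas phase comes to 7.0 kcal/mol at B3LYP-D3(BJ)/def2-SVP, 7.5 kcal/mol at B3LYP/6-31G(d), 12.5 kcal/mol at M06-2X/6-311+G(d,p), 13.0 kcal/mol at M06-2X/def2-TZVP, 9.2 kcal/mol at PBE0-D3(BJ)/def2-SVP and 12.1 kcal/mol at ωB97X-D/6-311+G(d,p).

What separates the two sides of the step? The calculation places them at a reaction energy of -14.6 kcal/mol in electronic energy between the separate, relaxed molecules of the two sides at B3LYP-D3(BJ)/def2-SVP in the gas phase. The series continues with a reaction energy of -16.8 kcal/mol in electronic energy between the separate, relaxed molecules of the two sides at B3LYP/6-31G(d)//B3LYP-D3(BJ)/def2-SVP in the gas phase. Next stands a reaction energy of -17.6 kcal/mol in electronic energy between the separate, relaxed molecules of the two sides at M06-2X/6-311+G(d,p)//B3LYP-D3(BJ)/def2-SVP in the gas phase, and beside it stands a reaction energy of -16.7 kcal/mol in electronic energy between the separate, relaxed molecules of the two sides at M06-2X/def2-TZVP//B3LYP-D3(BJ)/def2-SVP in the gas phase. Then comes a reaction energy of -15.6 kcal/mol in electronic energy between the separate, relaxed molecules of the two sides at PBE0-D3(BJ)/def2-SVP//B3LYP-D3(BJ)/def2-SVP in the gas phase. The series ends with a reaction energy of -21.8 kcal/mol in electronic energy between the separate, relaxed molecules of the two sides at ωB97X-D/6-311+G(d,p)//B3LYP-D3(BJ)/def2-SVP in the gas phase.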